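Start with what is drawn. The alkene `C/[CH:1]=[CH:3]\C` has a methyl group and a hydrogen on each of its two reacting carbons, C1 and C3, and the two methyl groups are on the same side of the double bond. The other partner, `N=[C:9]=[C:4]=N`, is a chain of four atoms joined by double bonds throughout: C9 and C4 are in the middle, and each of them carries an imine nitrogen on its outer side. Each partner looks the same read from either end. The product `[H]/N=[C:9]1/[C:4](=N/[H])[CH:1](C)[CH:3]1C` is a four-membered carbon ring. The new bonds are C3-C9 and C1-C4. In the drawing C3-C1 drops to a single bond, and C9-C4 drops to a single bond as well, while the two imine groups stay on the ring as substituents.

What would one expect from these structures alone? The forecaster reasoned that orbital phase at the alkene should stop the two new bonds from growing at the same rate, so that one of them would have to go in front. It thought the middle carbons of the chain would take up electrons readily, and that the imine ends could absorb charge or spin. The forecaster guessed that C1-C4 would be the bond in front and that C3-C9 would come after it. It pictured one saddle point and then a flat stretch where the second bond would close, so the path would run in two stages. The forecaster judged that the transition state would be central. It expected the methyl groups to matter little either way. The forecaster argued that the alkene would have to be distorted strongly, and that the barrier should therefore stay high for a reaction of this kind.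

Now to the computed path, with two conventions set down beforehand. On energies, what follows is electronic energy at B3LYP-D3(BJ)/def2-SVP in the gas phase wherever nothing else is named, with each barrier counted from the complex of the two partners. On bonding, by bond order is meant the Wiberg bond order in the IAO basis, by charge the IAO charge.

The place to look on the way up is the pair of carbon-carbon contacts between the partners: at 25% of the stretch of the path in which the bonds change the electronic energy at B3LYP-D3(BJ)/def2-SVP in the gas phase is 13.0 kcal/mol above the complex of the two partners, with C3-C9 at 2.07 Å (bond order 0.31), C1-C4 at 2.56 Å (0.14). Where does the top of the hill lie? The calculation answers that the transition state lies at 32% of the stretch of the path in which the bonds change. On its position, the blind forecast that the transition state would be central does not hold: judged by how far the bond changes have come, the transition state is early. The top itself corresponds to a barrier of 14.2 kcal/mol in electronic energy above the complex of the two partners at B3LYP-D3(BJ)/def2-SVP in the gas phase. A single-point energy on the same geometry gives a barrier of 15.5 kcal/mol in electronic energy above the complex of the two partners at ωB97M-V/def2-TZVP//B3LYP-D3(BJ)/def2-SVP in the gas phase. As for the height, the blind forecast of 22.0 kcal/mol for the barrier in electronic energy above the complex of the two partners at B3LYP-D3(BJ)/def2-SVP in the gas phase came out 7.8 kcal/mol too high.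

Do the two ring bonds change as a pair or in turn? C3-C9 is half changed at 33% of the stretch of the path in which the bonds change, whereas C1-C4 is half changed at 56% of that stretch. The sequence: the blind forecast that C1-C4 would change before C3-C9 along the path does not hold: along the path C3-C9 changes before C1-C4. The forecast that the path would run in two stages does not hold: the path has a single stage.

What remains is to look at the ring close to the product end, again at the two new bonds and at the energy: at 98% of the stretch of the path in which the bonds change the electronic energy at B3LYP-D3(BJ)/def2-SVP in the gas phase is 23.6 kcal/mol below the complex of the two partners, with C3-C9 at 1.53 Å (bond order 0.94), C1-C4 at 1.70 Å (0.87).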